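Here is the step I have to think through: `[H]/N=[C:2](/C)[C:4](C)(C)/[N:1]=[CH:5]/C>>[H]/N=[C:2](C)\[N+:1](=[CH:5]/C)[C-:4](C)C`. The forecaster thought of a shift across a small framework: C2 would move from C4 onto N1.

I read the drawing for myself before going on. On the left, C2 carries a methyl group and a double bond to a nitrogen that bears a hydrogen. C2 is also joined to C4. C4 carries two methyl groups and is joined to N1. N1 has a double bond to C5, and C5 carries a hydrogen and a methyl group. On the right, C2 is joined to N1 and has lost its link to C4. N1 now has three neighbours and a formal plus charge. C4 has three neighbours and a formal minus charge. So C2-N1 forms and C4-C2 breaks. Every bond to hydrogen stays as drawn. I commit to that reading.

Now the forecaster's line of thought, one step at a time. The forecaster reasoned that the lone pair of N1 would attack C2. It judged C2 to be only mildly electrophilic. It thought the nitrogen and the methyl group on C2 would push electron density back, but it was mistaken about this imine nitrogen, which draws density away from C2. At C4 the forecaster expected no relief, mistakenly seeing no acceptor there to take up the charge, though the adjoining iminium group is one. The forecaster wrongly argued that the charge on C4 would stay undelocalized, when in an azomethine ylide like this product the charge is shared with C5. It concluded that an iminium and carbanion pair would be very costly. The step should therefore be strongly endothermic, and the climb to the saddle point should be a hard one. The forecaster expected a late transition state that would resemble the charged product. It pictured the new C2-N1 bond as fairly short and the old C4-C2 bond as well stretched.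

I turn to the calculation and take one question at a time. Energies are given in electronic energy at ωB97M-V/def2-TZVP//B3LYP-D3(BJ)/def2-SVP in the gas phase, unless something else is named, and a barrier is counted from the minimum at the reactant end of the path. How many stages are there? The path has a single stage. The saddle point carries a single imaginary frequency of 425i cm-1.

How hard is the climb? The computed step has a barrier in electronic energy above the minimum at the reactant end of the path at ωB97M-V/def2-TZVP//B3LYP-D3(BJ)/def2-SVP in the gas phase that comes to 67.3 kcal/mol. The blind forecast of 52.0 kcal/mol for the barrier in electronic energy above the minimum at the reactant end of the path at ωB97M-V/def2-TZVP//B3LYP-D3(BJ)/def2-SVP in the gas phase lies 15.3 kcal/mol under the calculated value. For the whole step I write down a 42.6 kcal/mol reaction energy in electronic energy between the minima at the two ends of the path at ωB97M-V/def2-TZVP//B3LYP-D3(BJ)/def2-SVP in the gas phase.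

I go to the geometry and begin with the new bond. The optimised saddle structure has C2-N1 measuring 1.54 Å at the transition state. The forecast of 1.85 Å for C2-N1 is 0.31 Å longer than the calculated value. I also note C2-N1 measuring 1.47 Å at the product end of the path.

The old bond is next. It begins with C4-C2 measuring 1.55 Å at the reactant end of the path. In the saddle structure I find C4-C2 measuring 1.96 Å at the transition state. The forecast of 2.05 Å for C4-C2 is 0.09 Å longer than the calculated value and counts as a hit.

Lengths alone are not enough for me, so I want a measure of bonding too. By bond order is meant the Wiberg bond order in the IAO basis, by charge the IAO charge, at B3LYP-D3(BJ)/def2-SVP. For the two bonds that form and break, I count C2-N1 with a bond order of 0.77 at the transition state and C4-C2 with a bond order of 0.39. The other pair needs a look as well. C4-N1 is drawn single on both sides, and C5-N1 is drawn double on both sides. The drawing tells me nothing of a change there, so I go to the computed values. The saddle structure has C4-N1 with a bond order of 1.09 and C5-N1 with a bond order of 1.47.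

What does the motion across the saddle point look like? C2-N1 makes up 14% of the stretching of the two forming and breaking bonds in the imaginary mode, while C4-C2 makes up 86% of the stretching of the two forming and breaking bonds in the imaginary mode.

Now I ask how far each bond has come. C2-N1 has covered 84% of the way to its product bond order at the transition state. C4-C2 has covered 59% of the way to its product bond order. At the transition state, C2-N1 is further along than C4-C2. The two forming and breaking bonds have made 72% of their change in bond order on average at the transition state.

One question remains: where the saddle point stands on the path. The blind forecast that the transition state would be late holds: the transition state is late.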